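Which bonds have to be made and broken, label by label, in `C[C:3]1=[CH:4]CC[CH:8]=[CH:5]1.N#C[C:6]#[C:9]C#N>>C[C:3]1=[CH:5][C@@H:8]2CC[C@H:4]1[C:6](C#N)=[C:9]2C#N`? As drawn, from left to right, this step is a Diels-Alder reaction with an alkyne as the dienophile. Two new bonds have to be made, C4-C6 and C8-C9, and none has to be broken outright; the remaining changes are changes of bond order. The diene `C[C:3]1=[CH:4]CC[CH:8]=[CH:5]1` is a six-membered carbon ring. Its two double bonds, C4-C3 and C5-C8, are linked through the single bond C3-C5, and two methylene groups complete the ring between C4 and C8. The ends of the diene, C4 and C8, each carry one hydrogen. Of the two inner diene carbons, C5 carries one hydrogen and C3 carries the methyl group, the one substituent on the ring. The methyl-bearing carbon C3 is therefore bonded directly to C4, one of the two carbons that gain a new partner. The dienophile `N#C[C:6]#[C:9]C#N` has the triple bond C6-C9 at its centre, and each of these two carbons bears a cyano group and no hydrogen. C4 bonds to C6, and C8 bonds to C9. C4-C3 drops to a single bond, and so does C5-C8. C3-C5 rises to a double bond, and C6-C9 is reduced from a triple to a double bond. The product is bicyclic, with C4 and C8 as bridgeheads, each still bearing its hydrogen. Three two-carbon bridges link them: the two methylene groups, the alkene unit of C3 and C5 with the methyl group on C3, and the alkene unit of C6 and C9 with a cyano group on each carbon. Both barriers are electronic energies in the gas phase, counted from the separated molecules, on geometries from B3LYP-D3(BJ)/def2-SVP. -10.4 kcal/mol: by so much this step's barrier moves from B3LYP/def2-SVP, 18.4 kcal/mol, to B3LYP-D3(BJ)/def2-SVP, 8.0 kcal/mol. Over 78 steps of the class, computed alike, that change has a median of -8.5 kcal/mol; its middle eight tenths run from -9.8 kcal/mol to -7.3 kcal/mol: this step lies under the lower end of that span. The barrier at B3LYP/def2-SVP with the class's median added came within 1.3 kcal/mol of the barrier at B3LYP-D3(BJ)/def2-SVP in eight of ten or more of these steps: allow for as much on a next step of the class. On this step itself 18.4 kcal/mol with the median added gives 9.9 kcal/mol, 1.9 kcal/mol from the 8.0 kcal/mol at B3LYP-D3(BJ)/def2-SVP: outside that allowance; taken as it is, the barrier at B3LYP/def2-SVP misses that at B3LYP-D3(BJ)/def2-SVP by 10.4 kcal/mol; this step is one of the 78 steps counted.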